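Bonds to make in `CC(C)/[CH:4]=[S+:6]/[O-:1].Clc1cccc([C:3]#[CH:2])c1>>CC(C)[C@@H:4]1[S:6][O:1][C:3](c2cccc(Cl)c2)=[CH:2]1`: C4-C2 and O1-C3. Two bonds form and, as drawn, none breaks outright. Reading the left side: C4 carries the isopropyl group and one hydrogen and is double-bonded to S6. S6 bears the formal plus charge, and O1, attached to S6, bears the formal minus charge. In the other molecule, `[CH:2]#[C:3]c1cccc(Cl)c1`, C2 carries the hydrogen and C3 the chlorophenyl group. On the right side C4-S6 has dropped to a single bond and C2-C3 has dropped to a double bond. S6 is bonded to C4 and O1, O1 to C3, and the formal charges are gone.

The step drawn here, read from left to right, is a 1,3-dipolar cycloaddition of a sulfine (a thiocarbonyl oxide) to an alkyne.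

The saddle point and the minima on both sides were optimised at B3LYP-D3(BJ)/def2-SVP, and every other level here is a single point on those geometries. At that saddle point the reacting atoms C4, C2, C3, O1 and S6 form a ring of five atoms.

Open questions for these notes: how high does this saddle point stand above the two separated molecules? How far does that number shift at PBE0-D3(BJ)/def2-SVP, and how far at ωB97X-D/def2-SVP? And what does the whole step release at each level?

Convention from here on: unless something else is named, an energy here is an electronic energy at B3LYP-D3(BJ)/def2-SVP in the gas phase, and a barrier is counted from the separated molecules.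

Shifts come next, one level at a time. Going from B3LYP-D3(BJ)/def2-SVP to PBE0-D3(BJ)/def2-SVP//B3LYP-D3(BJ)/def2-SVP, in electronic energy in the gas phase, moves the barrier, counted from the separated molecules, by 0.3 kcal/mol, which counts as about the same. On to the second single point: going from B3LYP-D3(BJ)/def2-SVP to ωB97X-D/def2-SVP//B3LYP-D3(BJ)/def2-SVP, in electronic energy in the gas phase, raises the barrier, counted from the separated molecules, by 5.7 kcal/mol.

Now the barriers themselves, in that same order of levels, with the geometry's own level at the head. Keeping the structures of the saddle point and of the minima on both sides as B3LYP-D3(BJ)/def2-SVP gave them, the barrier in electronic energy above the separated molecules in the gas phase is 9.7 kcal/mol at B3LYP-D3(BJ)/def2-SVP, 9.4 kcal/mol at PBE0-D3(BJ)/def2-SVP and 15.5 kcal/mol at ωB97X-D/def2-SVP.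

The remaining question concerns the whole step, from the two separated molecules to the product `CC(C)[C@H]1C=C(c2cccc(Cl)c2)OS1`. For this the calculation gives a reaction energy of -67.3 kcal/mol in electronic energy between the separate, relaxed molecules of the two sides at B3LYP-D3(BJ)/def2-SVP in the gas phase. Next in line stands a reaction energy of -74.8 kcal/mol in electronic energy between the separate, relaxed molecules of the two sides at PBE0-D3(BJ)/def2-SVP//B3LYP-D3(BJ)/def2-SVP in the gas phase. Last comes a reaction energy of -71.4 kcal/mol in electronic energy between the separate, relaxed molecules of the two sides at ωB97X-D/def2-SVP//B3LYP-D3(BJ)/def2-SVP in the gas phase. Outside that comparison, ωB97M-V/def2-TZVP, which benchmarks usually find more accurate, gives this step a barrier of 20.8 kcal/mol and a reaction energy of -54.4 kcal/mol on the same geometries.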